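Azide first: `N#CC[N:3]=[N+:6]=[N-:1]` has a cyanomethyl group on N3, with N6 in the middle and N1 bare at the end. The alkene is `CC(C)[C:8]1=[CH:9]CCC1`. C8 carries the isopropyl group, C9 carries a hydrogen, and both sit in the five-membered carbon ring. The whole step as drawn: `N#CC[N:3]=[N+:6]=[N-:1].CC(C)[C:8]1=[CH:9]CCC1>>CC(C)[C@:8]12CCC[C@H:9]1[N:1]=[N:6][N:3]2CC#N`. The new bonds are N3-C8 and N1-C9, so the product has a five-membered ring of N3, N6, N1, C9 and C8, fused to the carbon ring. C8-C9 drops to a single bond, and so does N3-N6.

The second member is `C[N:3]=[N+:6]=[N-:1]` with the same alkene, a methyl group now on N3. The one change stands on N3 itself, an atom that gains a bond. The cyano group proper sits on the methylene carbon attached to N3.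

The forecaster pictured the alkene as the electron donor and the azide as the acceptor. It reasoned that the cyano group would pull through the intervening carbon and make the azide a better acceptor. It thought the methyl group would leave the azide a poorer acceptor. The forecaster expected the cyanomethyl member to have the lower barrier, and it also guessed the gap between the two.

Energies are given in electronic energy at ωB97M-V/def2-TZVP//B3LYP-D3(BJ)/def2-SVP in the gas phase and a barrier is counted from the separated molecules, unless something else is named. On the order of the two barriers, the blind forecast that the cyanomethyl member would have the lower barrier holds: the barrier in electronic energy above the separated molecules at ωB97M-V/def2-TZVP//B3LYP-D3(BJ)/def2-SVP in the gas phase for the cyanomethyl member, 15.8 kcal/mol, is lower than that for the methyl member, 18.3 kcal/mol. The blind forecast of 2.0 kcal/mol for the gap by which the cyanomethyl member would lie below the other, both barriers taken in electronic energy above the separated molecules at ωB97M-V/def2-TZVP//B3LYP-D3(BJ)/def2-SVP in the gas phase, came out 0.5 kcal/mol too small, which counts as a hit. With methyl on N3, the barrier in electronic energy above the separated molecules at ωB97M-V/def2-TZVP//B3LYP-D3(BJ)/def2-SVP in the gas phase of the methyl member lies 2.5 kcal/mol above that of the cyanomethyl member.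

Now the two saddle points, one bond at a time. The group that changed sits on N3. The bond to ask about next is N3-C8. N3-C8 at the transition state of the methyl member, 2.22 Å, is shorter than that bond at the transition state of the cyanomethyl member, 2.28 Å.

Next, N1-C9 beside N3-C8 in each saddle point. N3-C8 at the transition state of the cyanomethyl member, 2.28 Å, is longer than N1-C9, 2.11 Å. N3-C8 at the transition state of the methyl member, 2.22 Å, is longer than N1-C9, 2.13 Å.

How far have the bonds come, and how evenly? For these questions, by bond order is meant the Wiberg bond order in the IAO basis, at B3LYP-D3(BJ)/def2-SVP. The two members are about the same in the N1-C9 distance and the mean share of their change in bond order that the two forming bonds have made, all at the transition state. The synchronicity at the transition state of the methyl member, 0.90, is larger than that at the transition state of the cyanomethyl member, 0.84. As for the place on the path, the transition state is early in both members.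

Where does the step end? The reaction energy in electronic energy between the separate, relaxed molecules of the two sides at ωB97M-V/def2-TZVP//B3LYP-D3(BJ)/def2-SVP in the gas phase for the methyl member, -33.6 kcal/mol, is higher than that for the cyanomethyl member, -35.9 kcal/mol.

A second pair of barriers closes these notes: the barrier in electronic energy above the separated molecules at B3LYP-D3(BJ)/def2-SVP in the gas phase for the methyl member, 11.9 kcal/mol, is higher than that for the cyanomethyl member, 8.9 kcal/mol.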